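How far along its path does the saddle point of this step lie, and does the step go with its class?

Let us begin at the reactant end of the path, where every bond is still as drawn on the left of this reaction: `CC(=O)N[C:7]#[C:4][CH2:6][O:1][CH:2]=[CH2:8]>>CC(=O)N[C:7]([CH2:8][CH:2]=[O:1])=[C:4]=[CH2:6]`. The step drawn here, read from left to right, is a propargyl Claisen-type [3,3]-sigmatropic rearrangement to an allene.

Take the left side atom by atom. C7 and C4 are the two carbons of an alkyne, joined by the triple bond C4-C7. C7 carries the nitrogen of an acetamido group, an amide nitrogen with one hydrogen and an acetyl group on it. C4 has no substituent of its own; its other neighbour is C6, a methylene carbon. C6 is bonded to O1, the oxygen of a vinyl ether. O1 carries C2, a carbon with one hydrogen, and C2 is joined by the double bond C8-C2 to C8, a terminal methylene carbon.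

Now read across to the right side. A new bond C8-C7 forms, joining the terminal methylene carbon of the vinyl group to the alkyne carbon that carries the nitrogen. O1-C6 breaks, so the oxygen parts from the methylene carbon C6. That makes one bond formed and one broken. The other four bonds change in order. C2-O1 rises to a double bond, and C8-C2 drops to a single bond, so the vinyl group has become an aldehyde, with C2 as its carbonyl carbon, still holding its hydrogen. C6-C4 rises to a double bond, and C4-C7 drops from a triple to a double bond.

In the product, C7, C4 and C6 make up the allene, with C4 at its centre and C6 as its terminal methylene carbon. C7 keeps the acetamido group and also carries C8, a methylene carbon that links it to the aldehyde. Product and reactant are isomers.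

At the saddle point the reacting atoms form a ring of six atoms: C7, C4, C6, O1, C2 and C8. Apart from hydrogens, the acetamido nitrogen on C7 is the one group those six atoms bear.

A bond's progress is the share made of its change in Wiberg bond order from end to end of the path; the energies, electronic, in the gas phase, at B3LYP-D3(BJ)/def2-SVP, count from the minimum at the reactant end of the path. 27.6 kcal/mol up to the saddle point, -19.9 kcal/mol from end to end of the path. The saddle point has C8-C7 at 2.16 Å (bond order 0.35) and O1-C6 at 1.80 Å (bond order 0.51). On the mean the two forming and breaking bonds have come 40% of their way at the saddle point; the 120 steps of its class computed alike show a median of 38%, eight of ten between 32% and 41%: this step lies at the upper edge of that span, within a point of its end. Up to a reaction energy of -24.9 kcal/mol, their median, these steps make up the more downhill half, with saddle points at a median of 37%; the other half at 40%: in this class the bonds have come less far at the saddle points of the more downhill steps; this step is of the less downhill half. Its class beside two others computed alike, in the order of their median reaction energies; each gives that median and the median of how far the bonds have come at the saddle points: 78 steps of the kind a Diels-Alder reaction with an alkyne as the dienophile: -54.9 kcal/mol, 29%; this step's own class, 120 steps: -24.9 kcal/mol, 38%; 128 steps of the kind a loss of dihydrogen from a five-membered ring (a 1,4-elimination across the ring): +10.1 kcal/mol, 47%. A next step of this step's class has 6 points to allow for around the class's median: eight of ten or more of its steps keep within that; less far the more downhill that next step is.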